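Question: how high is the barrier for joining `[CH2:9]=[C:7]=O` to `COC=[C:3]=[O:1]`, and how does the number depend on the kind of energy quoted?

In `[CH2:9]=[C:7]=O` the reacting carbon C9 is a bare methylene end, and its neighbour C7 carries a doubly bonded oxygen. In `COC=[C:3]=[O:1]` a methoxy group sits on the carbon next to C3, and C3 carries O1. Two bonds form, C9-C3 and C7-O1. C9-C7 and C3-O1 each drop to a single bond, while C7 keeps its other oxygen as a carbonyl group and the methoxy-bearing carbon stays doubly bonded to C3. The product `CO/C=C1\CC(=O)O1` holds a four-membered ring.

The step drawn here, read from left to right, is a [2+2] cycloaddition of two ketenes to a 4-alkylidene beta-lactone (the diketene type).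

The forecaster reasoned that the orthogonal pi systems of the two ketenes would let them engage in an allowed way. It expected a cost all the same, since the two molecules would have to align and C9 would be a weak nucleophile. It expected the methoxy group to make O1 a better nucleophile toward C7. For the overall energy, the forecaster reasoned that trading two pi bonds for two sigma bonds should pay strongly. It expected the four-membered ring and the lost carbonyl pi bond of `COC=C=O` to temper that gain. It thought the new enol ether unit would keep some stabilization from the methoxy group.

How high, then, is the saddle point? Energies are given in electronic energy at ωB97M-V/def2-TZVP//B3LYP-D3(BJ)/def2-SVP in the gas phase, unless something else is named, and a barrier is counted from the separated molecules. The step has a barrier in electronic energy above the separated molecules at ωB97M-V/def2-TZVP//B3LYP-D3(BJ)/def2-SVP in the gas phase that comes to 14.8 kcal/mol. The blind forecast of 28.0 kcal/mol for the barrier in electronic energy above the separated molecules at ωB97M-V/def2-TZVP//B3LYP-D3(BJ)/def2-SVP in the gas phase lies 13.2 kcal/mol over the calculated value.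

Now the other kinds of energy. With zero-point energy included, the step has a barrier in electronic energy with zero-point energy above the separated molecules at ωB97M-V/def2-TZVP//B3LYP-D3(BJ)/def2-SVP in the gas phase that comes to 17.3 kcal/mol. The enthalpy comes next, as a barrier in enthalpy above the separated molecules at ωB97M-V/def2-TZVP//B3LYP-D3(BJ)/def2-SVP in the gas phase that comes to 16.1 kcal/mol. Free energy is the following kind: going from electronic energy to free energy (harmonic, 1 atm) at B3LYP-D3(BJ)/def2-SVP in the gas phase raises the barrier, counted from the separated molecules, by 14.1 kcal/mol. The value itself is a barrier in free energy (harmonic, 1 atm) above the separated molecules at ωB97M-V/def2-TZVP//B3LYP-D3(BJ)/def2-SVP in the gas phase that comes to 28.9 kcal/mol.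

The treatment of low modes after Grimme gives each vibration an entropy between that of a harmonic oscillator and that of a free rotor, closer to the rotor the softer the vibration, while zero-point energy and enthalpy stay harmonic. With that treatment the step has a barrier in free energy (low modes after Grimme, 1 atm) above the separated molecules at ωB97M-V/def2-TZVP//B3LYP-D3(BJ)/def2-SVP in the gas phase that comes to 29.1 kcal/mol.

The standard state is the last choice. Changing it gives a barrier in free energy (harmonic, 1 M) above the separated molecules at ωB97M-V/def2-TZVP//B3LYP-D3(BJ)/def2-SVP in the gas phase that comes to 27.0 kcal/mol. With the low modes treated after Grimme, the same change gives a barrier in free energy (low modes after Grimme, 1 M) above the separated molecules at ωB97M-V/def2-TZVP//B3LYP-D3(BJ)/def2-SVP in the gas phase that comes to 27.2 kcal/mol.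

What remains is the energy of the whole step. For the two sides the calculation finds a -36.1 kcal/mol reaction energy in electronic energy between the separate, relaxed molecules of the two sides at ωB97M-V/def2-TZVP//B3LYP-D3(BJ)/def2-SVP in the gas phase. The blind forecast of -21.0 kcal/mol for the reaction energy in electronic energy between the separate, relaxed molecules of the two sides at ωB97M-V/def2-TZVP//B3LYP-D3(BJ)/def2-SVP in the gas phase lies 15.1 kcal/mol over the calculated value.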